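`CO[C:9]1(OC)[N:6]=[N:2][C:8](CC=O)(CC=O)[O:1]1`

Exam question: how high is the barrier of the step below, and which number does "the barrier" stand for?

C9 carries two methoxy groups, with O1 and N6 as its ring neighbours. C8 carries two methylene groups, each ending in an aldehyde group, with O1 and N2 as its ring neighbours. The ring has five members. N6 and N2 are joined by a double bond.

The reaction as drawn is `CO[C:9]1(OC)[N:6]=[N:2][C:8](CC=O)(CC=O)[O:1]1>>CO[C:9](OC)=[O+:1][C-:8](CC=O)CC=O.[N:6]#[N:2]`.

The step drawn here, read from left to right, is a loss of dinitrogen from a 2,5-dihydro-1,3,4-oxadiazole to a short-lived carbonyl ylide.

Two bonds break, C9-N6 and N2-C8. C9-O1 rises to a double bond and N6-N2 rises to a triple bond. In the drawn product O1 bears the positive charge and C8 the negative charge.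

From these structures one would expect the two methoxy groups to matter most. The forecaster reasoned that they would ease both the transition state and the ylide. The forecaster thought that the aldehyde-bearing methylene groups would leave C8 a poorly stabilized carbanionic end. It reasoned that the cost of the ylide would largely offset the gain of the triple bond. The forecaster concluded that the ylide should lie below the reactant in electronic energy. The forecaster pictured a transition state with two carbon-nitrogen bonds stretched and the triple bond unfinished, and it expected only partial help from the methoxy groups.

The bare electronic energy is the place to start. What follows is electronic energy at ωB97M-V/def2-TZVP on geometries from B3LYP-D3(BJ)/def2-SVP in the gas phase wherever nothing else is named, with each barrier counted from the reactant at its lowest located minimum. The calculation gives a barrier of 35.8 kcal/mol in electronic energy above the reactant at its lowest located minimum at ωB97M-V/def2-TZVP//B3LYP-D3(BJ)/def2-SVP in the gas phase. The blind forecast of 33.0 kcal/mol for the barrier in electronic energy above the reactant at its lowest located minimum at ωB97M-V/def2-TZVP//B3LYP-D3(BJ)/def2-SVP in the gas phase was 2.8 kcal/mol too low.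

Zero-point energy is the vibrational energy that a molecule keeps even in its lowest vibrational state. With that term the step has a barrier of 33.0 kcal/mol in electronic energy with zero-point energy above the reactant at its lowest located minimum at ωB97M-V/def2-TZVP//B3LYP-D3(BJ)/def2-SVP in the gas phase. Enthalpy comes next, with a barrier of 33.8 kcal/mol in enthalpy above the reactant at its lowest located minimum at ωB97M-V/def2-TZVP//B3LYP-D3(BJ)/def2-SVP in the gas phase. The free-energy count yields a barrier of 32.0 kcal/mol in free energy (harmonic, 1 atm) above the reactant at its lowest located minimum at ωB97M-V/def2-TZVP//B3LYP-D3(BJ)/def2-SVP in the gas phase. The treatment of low modes is a further choice, and it gives a barrier of 32.1 kcal/mol in free energy (low modes after Grimme, 1 atm) above the reactant at its lowest located minimum at ωB97M-V/def2-TZVP//B3LYP-D3(BJ)/def2-SVP in the gas phase. The standard state comes last among the kinds of energy. Here the harmonic count yields a barrier of 32.0 kcal/mol in free energy (harmonic, 1 M) above the reactant at its lowest located minimum at ωB97M-V/def2-TZVP//B3LYP-D3(BJ)/def2-SVP in the gas phase. The Grimme treatment then gives a barrier of 32.1 kcal/mol in free energy (low modes after Grimme, 1 M) above the reactant at its lowest located minimum at ωB97M-V/def2-TZVP//B3LYP-D3(BJ)/def2-SVP in the gas phase.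

Where does the count start? Every barrier so far starts from the reactant at its lowest located minimum. The minimum at the reactant end of the path is a starting point of its own, and from it the calculation has a barrier of 34.3 kcal/mol in electronic energy above the minimum at the reactant end of the path at ωB97M-V/def2-TZVP//B3LYP-D3(BJ)/def2-SVP in the gas phase.

Where does the step lead? The path has a reaction energy in electronic energy between the minima at the two ends of the path at ωB97M-V/def2-TZVP//B3LYP-D3(BJ)/def2-SVP in the gas phase that comes to 31.8 kcal/mol. The optimising level has a reaction energy in electronic energy between the minima at the two ends of the path at B3LYP-D3(BJ)/def2-SVP in the gas phase that comes to 23.2 kcal/mol. The separate molecules show a reaction energy in electronic energy between the separate, relaxed molecules of the two sides at ωB97M-V/def2-TZVP//B3LYP-D3(BJ)/def2-SVP in the gas phase that comes to 34.1 kcal/mol. The blind forecast of -5.0 kcal/mol for the reaction energy in electronic energy between the separate, relaxed molecules of the two sides at ωB97M-V/def2-TZVP//B3LYP-D3(BJ)/def2-SVP in the gas phase was 39.1 kcal/mol too low.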